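How much does the barrier of this ring closure depend on the level of theory?

Start with the bonds in `O=[C:9]=[CH:7]/[CH:1]=[CH:3]\[CH:6]=[CH:5]\Cl>>O=[C:9]1[CH:7]=[CH:1][CH:3]=[CH:6][C@@H:5]1Cl`. C9-C5 forms, and it is the one new bond; nothing is broken outright. C7-C1 rises to a double bond, and C3-C6 rises to a double bond. C9-C7 drops to a single bond, C1-C3 drops to a single bond, and C6-C5 drops to a single bond. C5 keeps its chlorine and ends up in the ring, bonded to C9. The step drawn here, read from left to right, is a six-electron ring closure of a dienylketene to a cyclohexa-2,4-dienone.

The saddle point and the minima on both sides were optimised at B3LYP-D3(BJ)/def2-SVP, and each other level here is a single point on those structures. Two questions are open. How high is the barrier at the level of the optimisation? And what does each other level give on those same structures?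

What follows is electronic energy at B3LYP-D3(BJ)/def2-SVP in the gas phase wherever nothing else is named, with each barrier counted from the minimum at the reactant end of the path. The calculation gives a 7.5 kcal/mol barrier in electronic energy above the minimum at the reactant end of the path at B3LYP-D3(BJ)/def2-SVP in the gas phase. Beside it stands a reaction energy of -24.0 kcal/mol in electronic energy between the minima at the two ends of the path at B3LYP-D3(BJ)/def2-SVP in the gas phase.

Keep this functional and change the basis set. The step then has a 6.9 kcal/mol barrier in electronic energy above the minimum at the reactant end of the path at B3LYP-D3(BJ)/6-31G(d)//B3LYP-D3(BJ)/def2-SVP in the gas phase. With it comes a reaction energy of -25.8 kcal/mol in electronic energy between the minima at the two ends of the path at B3LYP-D3(BJ)/6-31G(d)//B3LYP-D3(BJ)/def2-SVP in the gas phase. In electronic energy in the gas phase, the change from B3LYP-D3(BJ)/def2-SVP to B3LYP-D3(BJ)/6-31G(d)//B3LYP-D3(BJ)/def2-SVP moves the barrier, counted from the minimum at the reactant end of the path, by 0.6 kcal/mol, which counts as about the same.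

A further basis set for the same functional is next. Here the ring closure has an 8.4 kcal/mol barrier in electronic energy above the minimum at the reactant end of the path at B3LYP-D3(BJ)/def2-TZVP//B3LYP-D3(BJ)/def2-SVP in the gas phase. The two ends of the step are separated by a reaction energy of -22.0 kcal/mol in electronic energy between the minima at the two ends of the path at B3LYP-D3(BJ)/def2-TZVP//B3LYP-D3(BJ)/def2-SVP in the gas phase. In electronic energy in the gas phase, the change from B3LYP-D3(BJ)/def2-SVP to B3LYP-D3(BJ)/def2-TZVP//B3LYP-D3(BJ)/def2-SVP moves the barrier, counted from the minimum at the reactant end of the path, by 0.9 kcal/mol, which counts as about the same.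

Now take a second functional, with two basis sets of its own. The computed result with the first of them is a 9.8 kcal/mol barrier in electronic energy above the minimum at the reactant end of the path at M06-2X/6-31G(d)//B3LYP-D3(BJ)/def2-SVP in the gas phase. Its partner is a reaction energy of -26.1 kcal/mol in electronic energy between the minima at the two ends of the path at M06-2X/6-31G(d)//B3LYP-D3(BJ)/def2-SVP in the gas phase. In electronic energy in the gas phase, the change from B3LYP-D3(BJ)/def2-SVP to M06-2X/6-31G(d)//B3LYP-D3(BJ)/def2-SVP raises the barrier, counted from the minimum at the reactant end of the path, by 2.3 kcal/mol.

The other basis set for this functional yields a 10.6 kcal/mol barrier in electronic energy above the minimum at the reactant end of the path at M06-2X/6-311+G(d,p)//B3LYP-D3(BJ)/def2-SVP in the gas phase. Alongside stands a reaction energy of -24.2 kcal/mol in electronic energy between the minima at the two ends of the path at M06-2X/6-311+G(d,p)//B3LYP-D3(BJ)/def2-SVP in the gas phase. In electronic energy in the gas phase, the change from B3LYP-D3(BJ)/def2-SVP to M06-2X/6-311+G(d,p)//B3LYP-D3(BJ)/def2-SVP raises the barrier, counted from the minimum at the reactant end of the path, by 3.1 kcal/mol.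

A third functional remains. The closure of the ring has a 10.9 kcal/mol barrier in electronic energy above the minimum at the reactant end of the path at ωB97M-V/def2-TZVP//B3LYP-D3(BJ)/def2-SVP in the gas phase. The step also carries a reaction energy of -24.9 kcal/mol in electronic energy between the minima at the two ends of the path at ωB97M-V/def2-TZVP//B3LYP-D3(BJ)/def2-SVP in the gas phase. In electronic energy in the gas phase, the change from B3LYP-D3(BJ)/def2-SVP to ωB97M-V/def2-TZVP//B3LYP-D3(BJ)/def2-SVP raises the barrier, counted from the minimum at the reactant end of the path, by 3.5 kcal/mol.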